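To get from left to right in `Cl/[CH:8]=[CH:4]/[CH:6]=[CH2:5].O=C[C:1](F)=[CH2:9]>>O=C[C@@:1]1(F)[CH2:5][CH:6]=[CH:4][C@@H:8](Cl)[CH2:9]1`, C5-C1 and C8-C9 have to be made. No atom leaves either molecule and no bond comes apart altogether: C4-C8, C5-C6 and C1-C9 each drops to a single bond, and C6-C4 rises to a double bond. As drawn, from left to right, this step is a Diels-Alder reaction.

Now for what I can read off the drawing. The chlorine stands on C8, at one end of the diene `[CH2:5]=[CH:6]/[CH:4]=[CH:8]/Cl`, and C5 at the other end is a plain methylene end. In `[CH2:9]=[C:1](F)C=O` the fluorine and the formyl group share C1, and C9 is again a methylene end. The product is a ring of six carbons, C1, C5, C6, C4, C8 and C9 in that order around it, and it keeps one double bond, between C6 and C4.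

The calculation has a saddle point for this step, endo with the formyl group as reference group and s-cis at the carbonyl group on C1. At that saddle point the reacting atoms form a ring of six atoms. The saddle point and the minima on both sides were optimised at B3LYP-D3(BJ)/def2-SVP, and every other level here is a single point on those geometries.

A barrier in a paper is always a barrier at some level. How far does the number for this one saddle point differ from level to level? How high is it at each? And what happens to the reaction energy across the same levels? Here the level is B3LYP-D3(BJ)/def2-SVP in the gas phase, energies are told in electronic energy and a barrier is measured from the separated molecules, save where something else is named.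

Begin with the level that carries the same functional's name: from B3LYP-D3(BJ)/def2-SVP to B3LYP/6-31G(d)//B3LYP-D3(BJ)/def2-SVP the barrier, counted from the separated molecules, rises by 9.2 kcal/mol (this shift includes the effect of dropping the dispersion correction); both barriers are in electronic energy in the gas phase. The next level brings another functional and another basis set, and from B3LYP-D3(BJ)/def2-SVP to PBE0-D3(BJ)/def2-TZVP//B3LYP-D3(BJ)/def2-SVP the barrier, counted from the separated molecules, rises by 1.3 kcal/mol; both barriers are in electronic energy in the gas phase. The third level keeps that basis set and changes the functional: from B3LYP-D3(BJ)/def2-SVP to ωB97M-V/def2-TZVP//B3LYP-D3(BJ)/def2-SVP the barrier, counted from the separated molecules, rises by 7.3 kcal/mol; both barriers are in electronic energy in the gas phase. The remaining level has a functional and a basis set of its own, and from B3LYP-D3(BJ)/def2-SVP to ωB97X-D/6-311+G(d,p)//B3LYP-D3(BJ)/def2-SVP the barrier, counted from the separated molecules, rises by 6.4 kcal/mol; both barriers are in electronic energy in the gas phase.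

What, then, are the barriers themselves, level by level? With the saddle point and the minima on both sides kept as optimised at B3LYP-D3(BJ)/def2-SVP, the barrier in electronic energy above the separated molecules in the gas phase comes to 10.7 kcal/mol at B3LYP-D3(BJ)/def2-SVP, 19.9 kcal/mol at B3LYP/6-31G(d), 12.0 kcal/mol at PBE0-D3(BJ)/def2-TZVP, 18.0 kcal/mol at ωB97M-V/def2-TZVP and 17.1 kcal/mol at ωB97X-D/6-311+G(d,p).

Now the far end of the step, the product against the two starting molecules. The step carries a reaction energy that comes to -46.5 kcal/mol in electronic energy between the separate, relaxed molecules of the two sides at B3LYP-D3(BJ)/def2-SVP in the gas phase. Beside it stands a reaction energy that comes to -39.3 kcal/mol in electronic energy between the separate, relaxed molecules of the two sides at B3LYP/6-31G(d)//B3LYP-D3(BJ)/def2-SVP in the gas phase. The calculation also has a reaction energy that comes to -50.4 kcal/mol in electronic energy between the separate, relaxed molecules of the two sides at PBE0-D3(BJ)/def2-TZVP//B3LYP-D3(BJ)/def2-SVP in the gas phase. Then comes a reaction energy that comes to -49.4 kcal/mol in electronic energy between the separate, relaxed molecules of the two sides at ωB97M-V/def2-TZVP//B3LYP-D3(BJ)/def2-SVP in the gas phase. Closing the set is a reaction energy that comes to -50.3 kcal/mol in electronic energy between the separate, relaxed molecules of the two sides at ωB97X-D/6-311+G(d,p)//B3LYP-D3(BJ)/def2-SVP in the gas phase.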